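`O=C[C:9](C[O:1][CH:7]=O)=[O:4]`

I start with the bonds. C9-O1 forms. C7-O4 forms. C7-O1 breaks. C9-O4 drops to a single bond. That is the whole list, and I commit to it.

Now I read the reactant, `O=C[C:9](C[O:1][CH:7]=O)=[O:4]`. O1 is the ester oxygen. It carries the formyl carbon C7 on one side and a methylene group on the other. That methylene group is bonded to C9. C9 is a ketone carbon, with O4 as its carbonyl oxygen and an aldehyde group as its other neighbour.

Then the product, `O=C[C:9]1([O:4][CH:7]=O)C[O:1]1`. O1 is now bonded to C9 and still to the methylene carbon, so a three-membered ring of C9, the methylene carbon and O1 stands in the drawn product. O4 now carries the formyl carbon C7. The formyl group has moved from O1 to O4.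

What does the saddle point look like? The reacting atoms are C9, O1, C7 and O4. At the saddle point they form a ring of four atoms. All four bond changes belong to the same step.

Now the questions. How high is the barrier of this formyl shift? What does the product cost against the reactant? How does each number read when the level is changed and the structures are kept?

I need a convention for the energies, and here it is: barriers are counted from the minimum at the reactant end of the path; unless something else is named they are given in electronic energy, in the gas phase, at B3LYP-D3(BJ)/def2-SVP.

The structures come from B3LYP-D3(BJ)/def2-SVP, and there the climb comes out as a barrier of 61.1 kcal/mol in electronic energy above the minimum at the reactant end of the path at B3LYP-D3(BJ)/def2-SVP in the gas phase. Across the step I find a 21.5 kcal/mol reaction energy in electronic energy between the minima at the two ends of the path at B3LYP-D3(BJ)/def2-SVP in the gas phase.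

Next I take away the dispersion term. The single points give a barrier of 61.3 kcal/mol in electronic energy above the minimum at the reactant end of the path at B3LYP/def2-SVP//B3LYP-D3(BJ)/def2-SVP in the gas phase. For the comparison, at B3LYP-D3(BJ)/def2-SVP, in electronic energy, the D3(BJ) dispersion term moves the barrier, counted from the minimum at the reactant end of the path, by 0.2 kcal/mol, which counts as about the same. The two ends are separated by a 21.2 kcal/mol reaction energy in electronic energy between the minima at the two ends of the path at B3LYP/def2-SVP//B3LYP-D3(BJ)/def2-SVP in the gas phase.

Next level in line. The computed value is a barrier of 62.3 kcal/mol in electronic energy above the minimum at the reactant end of the path at M06-2X/def2-TZVP//B3LYP-D3(BJ)/def2-SVP in the gas phase. As for the shift, set against B3LYP-D3(BJ)/def2-SVP, M06-2X/def2-TZVP//B3LYP-D3(BJ)/def2-SVP raises the barrier, counted from the minimum at the reactant end of the path, by 1.3 kcal/mol, both in electronic energy in the gas phase. The step itself comes with a 16.5 kcal/mol reaction energy in electronic energy between the minima at the two ends of the path at M06-2X/def2-TZVP//B3LYP-D3(BJ)/def2-SVP in the gas phase.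

One level remains. Here I get a barrier of 59.5 kcal/mol in electronic energy above the minimum at the reactant end of the path at ωB97M-V/def2-TZVP//B3LYP-D3(BJ)/def2-SVP in the gas phase. The step shows an 18.7 kcal/mol reaction energy in electronic energy between the minima at the two ends of the path at ωB97M-V/def2-TZVP//B3LYP-D3(BJ)/def2-SVP in the gas phase. And the shift: set against B3LYP-D3(BJ)/def2-SVP, ωB97M-V/def2-TZVP//B3LYP-D3(BJ)/def2-SVP lowers the barrier, counted from the minimum at the reactant end of the path, by 1.5 kcal/mol, both in electronic energy in the gas phase.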